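Question: for the step `[H]/N=[CH:4]/[NH:1]N(C)ON>>CN(ON)[N:1]=[C:4]=N.[H][H]`, which bonds change between the named atoms, and how far is its barrier corrected?

Answer: the bonds change in a ring of four reacting atoms at the saddle point, N1, C4, H4 and H1. A class here gathers steps in which the same bonds change; in this step a hydrogen-hydrogen bond forms, a carbon-hydrogen bond breaks, a hydrogen-nitrogen bond breaks and a carbon-nitrogen single bond becomes a double bond; its fellow members are steps that start from one molecule, from two public data sets, recomputed here. For the class it counts which bonds change and which of them share an atom, nothing else in the molecule; no member has more than 8 non-hydrogen atoms.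

The reactant `[H]/N=[CH:4]/[NH:1]N(C)ON` is an open chain. Its carbon, C4, carries H4, a single bond to N1 and a double bond to an outer nitrogen that bears one hydrogen. N1 carries H1, C4 and a further nitrogen. That further nitrogen bears a methyl group and an oxygen, and the oxygen leads on to an amino group at the end of the chain. The two hydrogens that leave, H4 and H1, stand on bonded neighbours. C4-H4 breaks and N1-H1 breaks. H1-H4 forms, and this new bond makes the second product, the hydrogen molecule `[H][H]`. N1-C4 rises to a double bond. In the new molecule `CN([N:1]=[C:4]=N)ON`, C4 bears two double bonds, one to N1 and one to the outer nitrogen, and N1 bears C4 and the nitrogen with the methyl group.

Both barriers count from the minimum at the reactant end of the path, at B3LYP-D3(BJ)/def2-SVP in the gas phase, with geometries and harmonic frequencies of that level; in this class one molecule passes through the saddle point. The zero-point energy is the vibrational energy left at absolute zero; the saddle point's share less the starting point's is added to the electronic barrier. This step's barrier goes from 84.1 kcal/mol in electronic energy to 77.1 kcal/mol with zero-point energy: by -7.0 kcal/mol. -6.8 kcal/mol is the median correction over 50 of the class's steps, and -8.1 kcal/mol to -6.3 kcal/mol holds four in five of them; the step told here lies inside that range. The rule to carry over: electronic barrier less 6.8 kcal/mol gives the barrier with zero-point energy, within 1.3 kcal/mol for at least four in five counted steps. On this step the rule predicts 77.3 kcal/mol, the calculation finds 77.1 kcal/mol, 0.2 kcal/mol away, inside the margin.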